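In the nitrile ylide `[CH:2]#[N+:5][CH2-:7]`, the reacting atoms are the two carbons at the ends of the chain through N5. C2 bears one hydrogen and is triply bonded to N5, which carries the formal positive charge; C7 bears two hydrogens and carries the formal negative charge. Each end of the chain carries hydrogen as its sole substituent. In the alkene `C/[CH:8]=[CH:9]/C(F)(F)F`, the reacting atoms are the two carbons of the double bond. C8 bears one hydrogen and a methyl group; C9 bears one hydrogen and a trifluoromethyl group, with its three fluorines one atom away from the reacting carbon. The methyl and trifluoromethyl groups are drawn trans across the double bond. The step as drawn is `[CH:2]#[N+:5][CH2-:7].C/[CH:8]=[CH:9]/C(F)(F)F>>C[C@H:8]1[CH:2]=[N:5][CH2:7][C@@H:9]1C(F)(F)F`. As drawn, from left to right, this step is a 1,3-dipolar cycloaddition of a nitrile ylide to an alkene. The labels pair the ends of the two molecules: C2 meets C8, the carbon with the methyl group, and C7, the methylene end, meets C9, the carbon with the trifluoromethyl group. Two bonds form, C2-C8 and C7-C9, and C8-C9 drops to a single bond. The product `C[C@H:8]1[CH:2]=[N:5][CH2:7][C@@H:9]1C(F)(F)F` is a five-membered ring made up of C2, N5, C7, C9 and C8. New in it are a carbon-nitrogen double bond between C2 and N5, a neutral nitrogen, and two stereocentres, C8 and C9, each holding its hydrogen and its group. Barriers from the complex of the two partners, in electronic energy, in the gas phase, on geometries optimised at B3LYP-D3(BJ)/def2-SVP. From the separated molecules this step's barrier at B3LYP-D3(BJ)/def2-SVP reads 1.8 kcal/mol; they first bind to a complex 6.1 kcal/mol below them, and from that complex the barriers here are counted. One caution: in a basis of this size each partner borrows the other's basis functions once the two are close, which lowers the complex and the transition state by a few kcal/mol against the separated molecules (basis-set superposition). At B3LYP-D3(BJ)/def2-SVP this step's barrier is 7.9 kcal/mol, at ωB97M-V/def2-TZVP 9.1 kcal/mol: a move by +1.2 kcal/mol. In its class, 193 steps computed alike, the same change comes to +1.3 kcal/mol in the median and to between +0.5 kcal/mol and +1.9 kcal/mol in eight of ten: this step lies inside that span. A next step of this class computed alike: its barrier at B3LYP-D3(BJ)/def2-SVP plus the class's median, give or take 0.8 kcal/mol, is what to expect at ωB97M-V/def2-TZVP: it held in eight of ten or more of these steps. This step's own sum, 9.2 kcal/mol, misses its barrier at ωB97M-V/def2-TZVP by 0.1 kcal/mol: within the allowance; taken as it is, the barrier at B3LYP-D3(BJ)/def2-SVP misses that at ωB97M-V/def2-TZVP by 1.2 kcal/mol; this step is one of the 193 steps counted.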